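Which bonds change in this step, between which atoms, and what stands at those atoms? In `[H]/N=C(/C)[O:1][CH:3]1C[CH2:9]1>>[H]/N=C(/C)[O+:1]=[C-:3]C[CH3:9]`, O1 of the reactant links two groups: on one side an imidate carbon that carries a methyl group and a double bond to a nitrogen bearing one hydrogen, on the other side C3, a carbon of a cyclopropane ring. Steps of two public data sets, computed anew, with the same pattern of forming, breaking and order-changing bonds between the same elements make up its class.

The reactant `[H]/N=C(/C)[O:1][CH:3]1C[CH2:9]1` is a cyclopropyl imidate. Its ring has three carbon atoms, all of them saturated. C3 bears O1, H3 and two ring carbons: C9 and an unlabelled methylene carbon. C9 is itself a methylene carbon, bonded to C3 and to that unlabelled carbon. The imidate carbon, its methyl group and its nitrogen stand on O1 on both sides of the arrow, and none of their bonds is among those that change.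

Two bonds break, both at C3: C3-H3 and C3-C9. One bond forms: C9-H3, so H3 passes from C3 to C9. The breaking of C3-C9 opens the cyclopropane ring. O1-C3 rises to a double bond. At the saddle point C3, H3 and C9 form a ring of three atoms, and O1-C3 lies outside it.

New in the product `[H]/N=C(/C)[O+:1]=[C-:3]C[CH3:9]` are an open chain running from C3 through the methylene carbon to C9, a methyl end at C9 that now holds the former H3, and the double bond between O1 and C3, drawn with a formal positive charge on O1 and a formal negative charge on C3. The two neighbours of C3 are now O1 and the methylene carbon.

On geometries from B3LYP-D3(BJ)/def2-SVP throughout: electronic energies in the gas phase, with barriers from the minimum at the reactant end of the path. This step's barrier reads 59.7 kcal/mol at B3LYP/def2-SVP and 60.1 kcal/mol at B3LYP-D3(BJ)/def2-SVP, a move by +0.4 kcal/mol. That move has a median of -0.3 kcal/mol in its class (223 steps computed alike) and runs from -0.6 kcal/mol to +0.2 kcal/mol in eight of ten: this step lies over the upper end of that span. The class's median move, -0.3 kcal/mol, is small: what counts on a next step of this class computed alike is the allowance: the barrier at B3LYP/def2-SVP with the median added came within 0.5 kcal/mol of the barrier at B3LYP-D3(BJ)/def2-SVP in eight of ten or more of these steps. On this step itself 59.7 kcal/mol with the median added gives 59.4 kcal/mol, 0.7 kcal/mol from the 60.1 kcal/mol at B3LYP-D3(BJ)/def2-SVP: outside that allowance; taken as it is, the barrier at B3LYP/def2-SVP misses that at B3LYP-D3(BJ)/def2-SVP by 0.4 kcal/mol; this step is itself among the 223 steps counted.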